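Student: How high is the barrier when these two molecules join, and how near does an estimate from related reactions come before this case is treated by itself?

Tutor: Begin with the drawings. One partner is `[H]/N=[C:1](/C)[NH2:9]`. Its carbon C1 carries an imine nitrogen, a methyl group and the amino nitrogen N9. The other partner is `N/[CH:2]=[CH:3]\N`, where C2 and C3 are joined by a double bond and both carry an amino group. The product is `[H]/N=[C:1](/C)[C@@H:2](N)[CH:3](N)[NH2:9]`. Compare the two sides atom by atom. C1 is now attached to C2, so C1-C2 forms. N9 now stands on C3, so N9-C3 forms. N9 has left its old carbon, so C1-N9 breaks. C3-C2 drops to a single bond. The four reacting atoms, C1, C2, C3 and N9, make a ring of four atoms at the transition state.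

How can a number be had for this before the case itself is treated? We turn to a group of related reactions.

The class is defined by the bonds that form, break and change their bond order (C1-C2 and N9-C3 form, C1-N9 breaks, and C3-C2 changes its bond order), by two reactant molecules and by the RGD1 data set, computed anew at B3LYP-D3(BJ)/def2-SVP; nothing else is shared by rule. The numbers of the class are counted over 47 of the reactions of this class from the RGD1 data set that we have computed anew, each with a path of our own that joins its two ends.

For the energies one convention is needed: what follows is electronic energy at ωB97M-V/def2-TZVP on geometries from B3LYP-D3(BJ)/def2-SVP in the gas phase wherever nothing else is named, with each barrier counted from the complex of the two partners. The anchor is a median barrier of the class of 56.5 kcal/mol in electronic energy above the complex of the two partners. That is a median over those reactions, and it is distinct from the barrier of our case. As for our reaction, the class card's estimate of 56.7 kcal/mol for the barrier in electronic energy above the complex of the two partners at ωB97M-V/def2-TZVP//B3LYP-D3(BJ)/def2-SVP in the gas phase, made without this reaction, came out 1.8 kcal/mol too high. How good is such an estimate across the set? The count over those reactions gives a mean absolute error of 7.3 kcal/mol for the card's own estimate of the barrier in electronic energy (the median of the other members), each member left out in turn.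

Now the case itself. Its optimised saddle point corresponds to a 54.9 kcal/mol barrier in electronic energy above the complex of the two partners at ωB97M-V/def2-TZVP//B3LYP-D3(BJ)/def2-SVP in the gas phase. Between the two ends of the path the calculation finds a reaction energy of -4.9 kcal/mol in electronic energy between the minima at the two ends of the path at ωB97M-V/def2-TZVP//B3LYP-D3(BJ)/def2-SVP in the gas phase.

What does the four-atom ring look like at the top? Take the bonds one by one, starting with the class. For the carbon-carbon bond it shows a 90th-percentile C1-C2 length of 2.14 Å at the transition states of the class. For the bond that brings N9 to its new carbon there is a 10th-percentile N9-C3 length of 1.61 Å and a median N9-C3 length of 2.02 Å. For the bond that is given up the range is marked by a 10th-percentile C1-N9 length of 1.52 Å and a 90th-percentile C1-N9 length of 1.61 Å.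

Then the estimates for our reaction. For the carbon-carbon bond, the class card's estimate of 1.80 Å for C1-C2 at the transition state, made without this reaction, came out 0.12 Å too long. For the new bond to nitrogen, the class card's estimate of 2.02 Å for N9-C3 at the transition state, made without this reaction, came out 0.03 Å too long. For the old bond to nitrogen, the class card's estimate of 1.54 Å for C1-N9 at the transition state, made without this reaction, came out 0.03 Å too short. The saddle point of this reaction has 1.68 Å for C1-C2 and 1.99 Å for N9-C3 and 1.57 Å for C1-N9 at the transition state.

How far has each bond come? One word on the measure: bond orders are Wiberg bond orders in the IAO basis, at B3LYP-D3(BJ)/def2-SVP. By that measure C1-C2 is further along than N9-C3 at the transition state, and C1-C2 is further along than C1-N9 at the transition state. On where the saddle point lies along the path, this is a central transition state.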